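Start with the groups on the reacting atoms, and read them off this reaction yourself: `COC(=O)[c:5]1[n:10][n:6][cH:11][n:2][n:4]1.CO[C:7]#[CH:3]>>COC(=O)[C@:5]12[N:10]=[N:6][C@H:11]([N:2]=[N:4]1)[C:7](OC)=[CH:3]2`. The step drawn here, read from left to right, is a Diels-Alder reaction of an azine with an alkyne. What does the azine carry? Its six-membered ring holds four nitrogens and two carbons, with an ester group on C5 and a hydrogen on C11, and two nitrogens stand between these carbons on either side. And the alkyne? It is a terminal one: C7 bears a methoxy group and C3 bears a hydrogen. Which bonds form? You draw two new bonds, C5-C3 and C11-C7, and each joins a ring carbon to an alkyne carbon. What happens to the bonds of the ring? C5-N4, C5-N10, N2-C11 and N6-C11 each drop to a single bond, while N4-N2 and N10-N6 each rise to a double bond. C3-C7 drops from a triple to a double bond. In the product, C5 and C11 stand at the bridgeheads of a bicycle, joined by three bridges of two atoms each.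

The barriers told here are electronic energies, all at B3LYP-D3(BJ)/def2-SVP; nothing was optimised in a solvent model: the gas-phase geometries are kept, and the energy in such a model is computed on them as they are; the zero of every barrier is the separated molecules. This step has a barrier of 13.7 kcal/mol in a conductor-like polarizable continuum model of acetonitrile and one of 15.5 kcal/mol in the SMD (solvation model based on density) continuum model of acetonitrile, and the shift is +1.8 kcal/mol. Across the 57 steps counted in this class, this change of model moves the barrier by +2.0 kcal/mol in the median; +1.4 kcal/mol to +2.5 kcal/mol covers eight of ten steps; this step is one of the counted; it lies within that span. Turning to a further step of this class, add 2.0 kcal/mol to the value in the conductor-like model of acetonitrile, and the result estimates that step's barrier in the SMD model of acetonitrile, in most cases within 0.6 kcal/mol, the farthest that the span runs from its median; what the margin covers is the shift's spread among the counted steps, not a model's error. Carried out on this step, the rule gives 13.7 kcal/mol plus 2.0 kcal/mol, that is 15.7 kcal/mol, while the SMD model of acetonitrile gives 15.5 kcal/mol, and that leaves 0.2 kcal/mol, inside the margin; with nothing added the gap would be 1.8 kcal/mol.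

How often such an estimate holds was counted on some computed cases of the class; for further cases it may hold less often.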